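On seeing `CCC=O` set beside `CC=C=O` and `[H][H]`, the forecaster thought of two hydrogens on neighbouring carbons that leave as a pair. The labelled reaction is `C[CH2:1][CH:9]=O>>C[CH:1]=[C:9]=O.[H][H]`. H1 sits on C1, the carbon that also carries the methyl group. H9 sits on C9, the carbonyl carbon. The bonds C1-H1 and C9-H9 break, H1-H9 forms, and the four reacting atoms make a ring of four at the transition state.

How high would the barrier be? The forecaster reasoned that the two carbon-hydrogen bonds would have to stretch considerably before the new bond between the hydrogens could pay anything back. It reasoned that the methyl group and the carbonyl oxygen would help only slightly. The product was thought to be a high-energy cumulene, so the barrier should be very high.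

Where on the path would the saddle point lie? The forecaster argued that an energetically costly step should carry much of the product geometry at its top, so the transition state was expected to be late.

Which of the two breaking bonds would be stretched further? The forecaster judged the bond at the alpha carbon to be the stronger one, and it reasoned that this bond should stretch further before the hydride-like transfer from the carbonyl carbon completes. C1-H1 was therefore expected to be somewhat longer than C9-H9 at the saddle point.

Now the geometry of the optimised structures. The alpha bond starts with C1-H1 measuring 1.11 Å at the reactant end of the path, and the saddle point has C1-H1 measuring 1.73 Å at the transition state. For this distance, the forecast of 1.55 Å for C1-H1 came out 0.18 Å too short.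

The aldehyde bond comes next. It begins with C9-H9 measuring 1.12 Å at the reactant end of the path, and the saddle point shows C9-H9 measuring 1.32 Å at the transition state. The forecast of 1.45 Å for C9-H9 came out 0.13 Å too long, which counts as a hit.

What of the pair of hydrogens itself? The calculation finds H1-H9 measuring 1.04 Å, against H1-H9 measuring 0.76 Å at the product end of the path.

How high is the climb? On conventions, energies are given in electronic energy at ωB97M-V/def2-TZVP//B3LYP-D3(BJ)/def2-SVP in the gas phase, unless something else is named, and a barrier is counted from the minimum at the reactant end of the path. On the geometry's own level the computed value is a 78.8 kcal/mol barrier in electronic energy above the minimum at the reactant end of the path at B3LYP-D3(BJ)/def2-SVP in the gas phase. A second functional on the same structures yields an 82.3 kcal/mol barrier in electronic energy above the minimum at the reactant end of the path at M06-2X/def2-TZVP//B3LYP-D3(BJ)/def2-SVP in the gas phase. The reference functional arrives at an 81.6 kcal/mol barrier in electronic energy above the minimum at the reactant end of the path at ωB97M-V/def2-TZVP//B3LYP-D3(BJ)/def2-SVP in the gas phase. Regarding that height, the blind forecast of 80.0 kcal/mol for the barrier in electronic energy above the minimum at the reactant end of the path at ωB97M-V/def2-TZVP//B3LYP-D3(BJ)/def2-SVP in the gas phase came out 1.6 kcal/mol too low, which counts as a hit.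

How far have the bonds come at the top? For what follows, the charges are IAO charges and the bond orders are of Wiberg's kind, in the IAO basis, at B3LYP-D3(BJ)/def2-SVP. In the alpha bond, C1-H1 has made 74% of its change in bond order at the transition state, while C9-H9 has made 44% of its change in bond order. Between the hydrogens, H1-H9 has made 29% of its change in bond order. On average the three forming and breaking bonds stand at 49% of their change in bond order. As to the place of the saddle point on the path, the blind forecast that the transition state would be late does not hold: this is a central transition state.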